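`C=C[C:4]#[N+:8][O-:3].C[C:1](C(F)(F)F)=[O:5]>>C=C[C:4]1=[N:8][O:3][C@:1](C)(C(F)(F)F)[O:5]1`

`[CH:4]#[N+:8][O-:3].C[C:1](C(F)(F)F)=[O:5]>>C[C@@:1]1(C(F)(F)F)[O:3][N:8]=[CH:4][O:5]1`

Each of the two reactions drawn here, read from left to right, is a 1,3-dipolar cycloaddition of a nitrile oxide to a carbonyl group.

Same partner in the vinyl member and the hydrogen member: a ketone whose carbonyl carbon C1, double-bonded to O5, carries a methyl group and a trifluoromethyl group. The other molecule is a nitrile oxide, a chain of C4, N8 and O3, with a triple bond C4-N8, a positive formal charge on N8 and a negative one on O3.

The bond changes are the same in both reactions. C4-O5 forms and O3-C1 forms, so the end carbon of the nitrile oxide bonds to the carbonyl oxygen, and its end oxygen bonds to the carbonyl carbon. O5-C1 drops to a single bond. C4-N8, triple in the nitrile oxide, is drawn double in the product, and the drawn product carries no formal charges.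

The one group that is changed sits on C4: a vinyl group in the vinyl member, a hydrogen atom in the hydrogen member. It stands directly on a reacting atom, one that gains a bond. No bond to the two vinyl carbons forms or breaks as drawn.

Each product is a five-membered ring running C4, N8, O3, C1, O5 and back to C4. C1 is a stereocentre of that ring, and it keeps its methyl and trifluoromethyl groups.

The barriers are given at B3LYP-D3(BJ)/def2-SVP, in the gas phase, all of them; at 1.0 kcal/mol or less a gap counts as too close to call; both kinds of energy rest on the geometries computed at B3LYP-D3(BJ)/def2-SVP, and the harmonic frequencies are computed there too; the two barriers have the same kind of zero: the separated molecules; the free energies are for 298.15 K, each molecule taken as an ideal gas at 1 atm; from two separated molecules a barrier in free energy also counts the free motion that is lost when the two move as one at the saddle point, which the electronic energy leaves out.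

In electronic energy the barrier is 5.2 kcal/mol for the vinyl member and 10.3 kcal/mol for the hydrogen member: the two lie 5.1 kcal/mol apart, and the vinyl member has the lower barrier.

In free energy the calculation gives 19.6 kcal/mol for the vinyl member and 23.7 kcal/mol for the hydrogen member: the two lie 4.1 kcal/mol apart, and the vinyl member has the lower barrier.

Between electronic energy and free energy the two barriers move by +14.4 kcal/mol (the vinyl member) and +13.4 kcal/mol (the hydrogen member); the hydrogen member's barrier less the vinyl member's makes a gap of +5.1 kcal/mol before the change and of +4.1 kcal/mol after, a move of 1.0 kcal/mol.

With 38 pairs of 39 reactions of this class counted, barriers move by 13.4 kcal/mol in the median, gaps by 0.6 kcal/mol, each taken without its sign; in eight of ten pairs the gap moves by 1.4 kcal/mol at most; the order that is called in electronic energy, in 33 pairs, stands in free energy in 28, is turned round in none and is too close to call in 5; this pair is among those counted.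

Should a further pair of this class come up, the gap in electronic energy stands for the gap in free energy, give or take 1.4 kcal/mol in eight cases of ten; a single barrier is another matter: its median move, 13.4 kcal/mol, is at least twice the gap's, 0.6 kcal/mol; the 1.4 kcal/mol comes from the spread of the gaps' moves and says nothing of the error of the harmonic treatment.

This pair's gap moves by 1.0 kcal/mol, within the allowance of 1.4 kcal/mol; the vinyl member has the lower barrier in electronic energy and in free energy alike: the order holds.

How often such an estimate holds was counted on some computed cases of the class; for further cases it may hold less often.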